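The bonds to be made in `CC=[C:4]=[O:9].CO[CH:2]=[C:1]=O>>C/C=[C:4]1\[O:9][C:1](=O)[C@H:2]1OC` are C2-C4 and C1-O9, and the bonds to be reduced from double to single are C2-C1 and C4-O9. The step drawn here, read from left to right, is a [2+2] cycloaddition of two ketenes to a 4-alkylidene beta-lactone (the diketene type). The molecule that supplies C4 and O9 is `CC=[C:4]=[O:9]`. In it C4 is the central ketene carbon, doubly bonded to O9 and to a carbon that bears a methyl group and one hydrogen. The molecule that supplies C1 and C2 is `CO[CH:2]=[C:1]=O`. In it C1 is the central ketene carbon, doubly bonded to C2 and to an oxygen atom that carries no label, while C2 is the terminal carbon and bears a methoxy group and one hydrogen. Both molecules are open-chain and uncharged. C2-C4 forms between the terminal carbon of the methoxy ketene and the central carbon of the methyl ketene. C1-O9 forms between the central carbon of the methoxy ketene and the oxygen of the methyl ketene. C2-C1 drops to a single bond, and C4-O9 drops to a single bond. The product is `C/C=[C:4]1\[O:9][C:1](=O)[C@H:2]1OC`, and what is new in it is a four-membered ring of three carbons and one oxygen, closed by the two new bonds. In that ring C1 is a carbonyl carbon bonded to O9, C2 is a stereocentre bearing the methoxy group and one hydrogen, and C4 carries an exocyclic double bond, drawn with its methyl group on the same side as O9. Barriers from the separated molecules, in electronic energy, in the gas phase, on geometries optimised at B3LYP-D3(BJ)/def2-SVP. +2.6 kcal/mol: by so much this step's barrier moves from B3LYP-D3(BJ)/def2-SVP, 12.1 kcal/mol, to ωB97M-V/def2-TZVP, 14.7 kcal/mol. Among the 266 steps of its class computed alike the median move is +2.4 kcal/mol; between +0.7 kcal/mol and +3.4 kcal/mol lie eight of ten: this step lies inside that span. For a next step of this class computed alike: add the class's median to the barrier at B3LYP-D3(BJ)/def2-SVP and allow for 1.7 kcal/mol: so near the sum came to the barrier at ωB97M-V/def2-TZVP in eight of ten or more of these steps. Held against this step: the sum, 14.5 kcal/mol, lies 0.2 kcal/mol from the barrier at ωB97M-V/def2-TZVP, 14.7 kcal/mol: inside the allowance.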